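How close can a forecast made from the structures alone come to the transition state and the barrier of this reaction?

Let us begin with what the forecaster could see, and what it could not. It had the structures, the bonds that change, the level of theory and the medium in front of it, and it had no number from the calculation. The step as drawn is `COC/[CH:6]=[CH:1]/[CH:2]=[CH:7]/C.FC(F)[CH:3]=[O:4]>>COC[C@@H:6]1[CH:1]=[CH:2][C@H:7](C)[C@@H:3](C(F)F)[O:4]1`. The step drawn here, read from left to right, is a hetero-Diels-Alder reaction of a diene with a heterodienophile. Partner A is `C/[CH:7]=[CH:2]/[CH:1]=[CH:6]/COC`, which bears C1, C2, C6 and C7, and partner B is `[O:4]=[CH:3]C(F)F`, which bears C3 and O4.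

Read the labels along the chain of partner A: C6 carries the methoxymethyl group, then come C1 and C2, and C7 carries the methyl group. In partner B, C3 carries the difluoromethyl group and is double-bonded to O4. Two bonds form, C7-C3 and C6-O4, and the product contains a ring of six atoms. In the same step C2-C1 rises to a double bond, while C7-C2, C1-C6 and C3-O4 each drop to a single bond.

From these structures the forecaster reasoned that the difluoromethyl group would make C3 strongly electron-poor. It expected C7 to attack C3 as the nucleophilic end of the diene. It thought that oxygen would form bonds at longer range and that the carbonyl oxygen would be the less reactive end. So the forecaster expected a fairly short C7-C3 distance and a long C6-O4 distance at the transition state. The forecaster pictured the carbon-carbon bond as substantially formed and the carbon-oxygen bond as still far from its final length. It concluded that the transition state would be central overall. It reasoned that the reaction would be slow because a carbon-oxygen double bond would be a poor partner for a diene. It assumed that the fluorines would lower the barrier somewhat by pulling down the energy of the aldehyde's accepting orbital.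

Now to the calculation. The path runs in one stage. The optimised structure has C7-C3 at 2.11 Å at the transition state. The forecast of 2.05 Å for C7-C3 turned out 0.06 Å too short, which counts as a hit. The oxygen end of the ring shows C6-O4 at 2.08 Å. The forecast of 2.45 Å for C6-O4 turned out 0.37 Å too long. For scale, the finished ring has C7-C3 at 1.54 Å at the product end of the path and C6-O4 at 1.43 Å.

Lengths are one yardstick, and electrons are the next. The charges are IAO charges and the bond orders are of Wiberg's kind, in the IAO basis, at B3LYP-D3(BJ)/def2-SVP. The two new bonds appear as C7-C3 with a bond order of 0.43 at the transition state and C6-O4 with a bond order of 0.31. Along the chain of partner A lie C2-C1 with a bond order of 1.43, C7-C2 with a bond order of 1.40 and C1-C6 with a bond order of 1.44. Across partner B we meet C3-O4 with a bond order of 1.46. Set against both ends of the path, C7-C3 has made 44% of its change in bond order, and C6-O4 has made 33% of its change in bond order. On average the two forming bonds stand at 38% of their change in bond order. The blind forecast that the transition state would be central does not hold: the saddle point is early.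

Next come the frontier orbitals of the two partners. The gap from the HOMO of partner B to the LUMO of partner A at B3LYP-D3(BJ)/def2-SVP, 6.9 eV, is larger than the gap from the HOMO of partner A to the LUMO of partner B at B3LYP-D3(BJ)/def2-SVP, 4.2 eV. The charges at the saddle point can be counted as well. Partner A has given up 0.28 e of charge at the transition state, and partner B has taken up 0.28 e of charge at the transition state.

Last comes the energy. The setting, unless another is named: electronic energy, ωB97M-V/def2-TZVP//B3LYP-D3(BJ)/def2-SVP, the gas phase, with a barrier measured from the separated molecules. The transition state computed for this step is the exo one; the endo one lies lower in energy. Over the whole step the calculation has a reaction energy of -32.8 kcal/mol between the separate, relaxed molecules of the two sides, in electronic energy at ωB97M-V/def2-TZVP//B3LYP-D3(BJ)/def2-SVP in the gas phase. The climb can be split into what the partners pay to change shape and what they get back from each other. The 27.0 kcal/mol of electronic energy to distort partner A, the 15.6 kcal/mol of electronic energy to distort partner B and the electronic interaction energy of -31.5 kcal/mol between them add up to the barrier of 11.1 kcal/mol in electronic energy above the separated molecules at B3LYP-D3(BJ)/def2-SVP in the gas phase. Several functionals can then be compared on the same structures. Keeping the structures of the saddle point and of the minima on both sides as B3LYP-D3(BJ)/def2-SVP gave them, the barrier in electronic energy above the separated molecules in the gas phase is 11.1 kcal/mol at B3LYP-D3(BJ)/def2-SVP, 20.1 kcal/mol at B3LYP/6-31G(d), 16.8 kcal/mol at M06-2X/6-311+G(d,p), 10.2 kcal/mol at PBE0-D3(BJ)/def2-SVP and 19.4 kcal/mol at ωB97M-V/def2-TZVP. The blind forecast of 23.0 kcal/mol for the barrier in electronic energy above the separated molecules at ωB97M-V/def2-TZVP//B3LYP-D3(BJ)/def2-SVP in the gas phase turned out 3.6 kcal/mol too high.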